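`C[N:4]([C:6](CC#N)=[O:8])[Si:2](C)(C)C`

Let us begin with what hangs on the reacting atoms. N4 carries a methyl group and, through Si2, a trimethylsilyl group, and it is joined to the carbonyl carbon C6. C6 in turn holds O8 and a cyanomethyl group. Here is the step as drawn: `C[N:4]([C:6](CC#N)=[O:8])[Si:2](C)(C)C>>C/[N:4]=[C:6](\CC#N)[O:8][Si:2](C)(C)C`.

The step drawn here, read from left to right, is a 1,3-shift of a silyl group from nitrogen to oxygen.

Reading the drawing, Si2-O8 forms and Si2-N4 breaks. In the same step N4-C6 rises to a double bond, and C6-O8 drops to a single bond. C6 keeps its three neighbours on both sides.

How hard should this be? The forecaster pictured silicon bound briefly to both N4 and O8. The forecaster reasoned that silicon would tolerate that arrangement well. It also expected the lone pair of O8 to be well placed for the job. The forecaster thought that the cyanomethyl group would make O8 a poorer nucleophile toward silicon. It expected this to raise the barrier slightly.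

Now the two ends. The forecaster reasoned that the stronger silicon-oxygen bond would favour the product. It expected the amide stabilisation lost in the imidate to push the other way. The forecaster also thought that the cyanomethyl group would destabilise the imidate carbon. The forecaster concluded that the step would be uphill, with the two sides close in energy.

What we want next is a height for the climb, and for that we need a convention. Barriers are counted from the reactant at its lowest located minimum; unless something else is named they are given in electronic energy, in the gas phase, at ωB97M-V/def2-TZVP//B3LYP-D3(BJ)/def2-SVP.

The calculation gives an 18.1 kcal/mol barrier in electronic energy above the reactant at its lowest located minimum at ωB97M-V/def2-TZVP//B3LYP-D3(BJ)/def2-SVP in the gas phase for the passage of silicon from nitrogen to oxygen.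

The blind forecast of 23.0 kcal/mol for the barrier in electronic energy above the reactant at its lowest located minimum at ωB97M-V/def2-TZVP//B3LYP-D3(BJ)/def2-SVP in the gas phase was 4.9 kcal/mol too high.

Now we hold the geometries fixed and let the level vary: the barrier in electronic energy above the reactant at its lowest located minimum in the gas phase, always with the saddle point and the minima on both sides as optimised at B3LYP-D3(BJ)/def2-SVP, comes to 19.9 kcal/mol at B3LYP-D3(BJ)/def2-SVP, 19.1 kcal/mol at B3LYP-D3(BJ)/6-31G(d), 21.3 kcal/mol at ωB97X-D/6-311+G(d,p), 19.7 kcal/mol at ωB97X-D/def2-TZVP and 18.1 kcal/mol at ωB97M-V/def2-TZVP.

We take each change in turn, always against the level of the geometries. To begin, in electronic energy in the gas phase, the change from B3LYP-D3(BJ)/def2-SVP to B3LYP-D3(BJ)/6-31G(d)//B3LYP-D3(BJ)/def2-SVP moves the barrier, counted from the reactant at its lowest located minimum, by 0.8 kcal/mol, which counts as about the same. Next on the board, in electronic energy in the gas phase, the change from B3LYP-D3(BJ)/def2-SVP to ωB97X-D/6-311+G(d,p)//B3LYP-D3(BJ)/def2-SVP raises the barrier, counted from the reactant at its lowest located minimum, by 1.4 kcal/mol. Finally, in electronic energy in the gas phase, the change from B3LYP-D3(BJ)/def2-SVP to ωB97X-D/def2-TZVP//B3LYP-D3(BJ)/def2-SVP moves the barrier, counted from the reactant at its lowest located minimum, by 0.2 kcal/mol, which counts as about the same.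

Where does the step lead? The path closes with a reaction energy of 4.6 kcal/mol in electronic energy between the minima at the two ends of the path at B3LYP-D3(BJ)/def2-SVP in the gas phase. We also have a reaction energy of 2.7 kcal/mol in electronic energy between the minima at the two ends of the path at ωB97M-V/def2-TZVP//B3LYP-D3(BJ)/def2-SVP in the gas phase. Next comes a reaction energy of 2.7 kcal/mol in electronic energy between the separate, relaxed molecules of the two sides at ωB97M-V/def2-TZVP//B3LYP-D3(BJ)/def2-SVP in the gas phase. As for the balance between the two sides, the blind forecast of 1.0 kcal/mol for the reaction energy in electronic energy between the separate, relaxed molecules of the two sides at ωB97M-V/def2-TZVP//B3LYP-D3(BJ)/def2-SVP in the gas phase was 1.7 kcal/mol too low, which counts as a hit.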